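A forecaster working blind had the structures, the bonds that change, the level, the medium and the question; it had no number of the calculation. The step as drawn is `CC(=O)[N-:4]/[N+:9](C)=[N:2]/C.CO[C:3]#[C:8]C>>CO[C:3]1=[C:8](C)[N:2](C)[N:9](C)[N:4]1C(C)=O`. As drawn, from left to right, this step is a 1,3-dipolar cycloaddition of an azimine to an alkyne. Partner A is `C/[N:2]=[N+:9](\C)[N-:4]C(C)=O`, which bears N2, N4 and N9, and partner B is `C[C:8]#[C:3]OC`, which bears C3 and C8.

In partner A the three nitrogens form a chain. N4 bears the acetyl group and a formal negative charge, N9 bears a methyl group and a formal positive charge, and N2 bears a methyl group and is joined to N9 by a double bond. In partner B a triple bond joins C3, which bears the methoxy group, to C8, which bears a methyl group. Two bonds form, N2-C8 and N4-C3. The product is a five-membered ring of N2, N9, N4, C3 and C8, in which N2-N9 drops to a single bond and C8-C3 is drawn double. Every substituent stays on its atom: the methoxy group on C3, the methyl group on C8, the acetyl group on N4, and one methyl group each on N2 and N9.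

The forecaster pictured partner A as a dipole with its negative end at N4 and its positive centre at N9. It reasoned that the methoxy group would donate into the triple bond and make C8 the nucleophilic end and C3 the electrophilic end. It also reasoned that the acetyl group would lower the frontier orbitals of the dipole. The main interaction should then run from the electron-rich alkyne to the electron-poor dipole. N2-C8 should carry that interaction and stand well advanced at the saddle point. The forecaster expected N4-C3 to stay stretched since the acetyl group would deactivate N4 and the methoxy group would shield C3. The match in polarity should lower the barrier, while the bending of the alkyne and the substituents on the nitrogens should raise it. Long forming bonds and a partly bent alkyne would put the transition state at the centre of the path, neither early nor late.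

The calculation locates a saddle point with a single imaginary frequency of 343i cm-1, and the path has a single stage. The level is M06-2X/def2-TZVP//B3LYP-D3(BJ)/def2-SVP in the gas phase, the energies are given in electronic energy and a barrier is counted from the complex of the two partners, unless something else is named. On the geometries optimised at B3LYP-D3(BJ)/def2-SVP, the saddle point's and those of the minima on both sides, the barrier in electronic energy above the complex of the two partners in the gas phase comes to 17.0 kcal/mol at B3LYP-D3(BJ)/def2-SVP, 16.1 kcal/mol at B3LYP-D3(BJ)/6-31G(d), 21.0 kcal/mol at M06-2X/6-311+G(d,p), 18.4 kcal/mol at PBE0-D3(BJ)/def2-TZVP and 22.2 kcal/mol at M06-2X/def2-TZVP. The blind forecast of 17.0 kcal/mol for the barrier in electronic energy above the complex of the two partners at M06-2X/def2-TZVP//B3LYP-D3(BJ)/def2-SVP in the gas phase came out 5.2 kcal/mol too low. The step as a whole comes to a reaction energy of -52.4 kcal/mol in electronic energy between the minima at the two ends of the path at M06-2X/def2-TZVP//B3LYP-D3(BJ)/def2-SVP in the gas phase.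

Turning to the geometry, the optimised structure has an N2-C8 distance of 2.17 Å at the transition state. The forecast of 2.15 Å for N2-C8 came out 0.02 Å too short, which counts as a hit. On the other side of the ring, the structure has an N4-C3 distance of 2.32 Å. The forecast of 2.45 Å for N4-C3 came out 0.13 Å too long, which counts as a hit. The path ends with an N2-C8 distance of 1.43 Å at the product end of the path and an N4-C3 distance of 1.45 Å.

By bond order is meant the Wiberg bond order in the IAO basis, by charge the IAO charge, at B3LYP-D3(BJ)/def2-SVP. The saddle point carries a bond order of 0.32 for N2-C8 at the transition state and a bond order of 0.23 for N4-C3. The bonds that the partners bring into the ring carry a bond order of 1.34 for N2-N9, a bond order of 2.31 for C8-C3 and a bond order of 1.23 for N9-N4. In the motion across the saddle point, N2-C8 makes up 54% of the stretching of the two forming bonds in the imaginary mode, and N4-C3 makes up 46% of the stretching of the two forming bonds in the imaginary mode. N2-C8 has covered 30% of the way to its product bond order at the transition state, and N4-C3 has covered 24% of the way to its product bond order. On average the two forming bonds stand at 27% of their change in bond order. The blind forecast that the transition state would be central does not hold: the saddle point is early.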